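Frontier orbital energies open the analysis of this reaction: `c1ccc(C[C:4]#[CH:7])nc1.C[S:1][OH:3]>>C[S@@:1]([C:4](Cc1ccccn1)=[CH2:7])=[O:3]`. Partner A is `[CH:7]#[C:4]Cc1ccccn1`, which bears C4 and C7, and partner B is `C[S:1][OH:3]`, which bears S1, O3 and H3. The calculation places the HOMO of partner A at -7.0 eV at B3LYP-D3(BJ)/def2-SVP and the LUMO of partner A at -0.9 eV at B3LYP-D3(BJ)/def2-SVP. The matching orbitals of the other molecule are the HOMO of partner B at -6.1 eV at B3LYP-D3(BJ)/def2-SVP and the LUMO of partner B at -0.1 eV at B3LYP-D3(BJ)/def2-SVP. Which of the two cross gaps is the narrower? The gap from the HOMO of partner A to the LUMO of partner B at B3LYP-D3(BJ)/def2-SVP, 6.9 eV, is larger than the gap from the HOMO of partner B to the LUMO of partner A at B3LYP-D3(BJ)/def2-SVP, 5.2 eV.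

The drawn structures show what has to change. In partner A, C7 is the terminal alkyne carbon and carries a hydrogen of its own, while C4 carries a methylene group joined to a six-membered ring containing one nitrogen. In partner B, S1 bears a methyl group and O3, and O3 bears H3. Two bonds form, C7-H3 and C4-S1, and one breaks, O3-H3. The product has C7-C4 and S1-O3 drawn as double bonds, and S1 bears the methyl group, O3 and C4. As drawn, from left to right, this step is a syn addition of a sulfenic acid to an alkyne over five centres, giving the vinyl sulfoxide.

Three questions are open. How long are these bonds at the transition state, how far has each come, and which partner gives up electrons on the way there? The saddle point has a single imaginary frequency of 799i cm-1, and the optimised structure has lengths of 1.46 Å for C7-H3 and 2.37 Å for C4-S1 and 1.15 Å for O3-H3 at the transition state. The bond orders are of Wiberg's kind, in the IAO basis and the charges are IAO charges, at B3LYP-D3(BJ)/def2-SVP. On the progress of each bond, C7-H3 has made 37% of its change in bond order at the transition state, C4-S1 has made 46% of its change in bond order, and O3-H3 has made 38% of its change in bond order. At the transition state, O3-H3 and C7-H3 are about equally far along. The three forming and breaking bonds have made 40% of their change in bond order on average at the transition state, and this is a central transition state. The path runs in one stage.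

Electron flow comes next: partner B has given up 0.16 e of charge at the transition state, and partner A has taken up 0.16 e of charge at the transition state. The atomic charges include 0.32 e on S1 at the reactant end of the path and 0.62 e on S1 at the transition state. Beside them stand -0.24 e on C7 at the reactant end of the path and -0.36 e on C7 at the transition state.

What does the bending of each partner cost, and what does their contact return? For the energies, what follows is free energy (harmonic, 1 M) at PBE0-D3(BJ)/def2-SVP on geometries from B3LYP-D3(BJ)/def2-SVP in the gas phase, with each barrier counted from the separated molecules, wherever nothing else is named. In the calculation, the 21.9 kcal/mol of electronic energy to distort partner A, the 17.5 kcal/mol of electronic energy to distort partner B and the electronic interaction energy of -34.0 kcal/mol between them add up to the barrier of 5.4 kcal/mol in electronic energy above the separated molecules at B3LYP-D3(BJ)/def2-SVP in the gas phase. How high is the climb in free energy? The step requires a 12.9 kcal/mol barrier in free energy (harmonic, 1 M) above the separated molecules at PBE0-D3(BJ)/def2-SVP//B3LYP-D3(BJ)/def2-SVP in the gas phase. Where does it end? The step closes with a reaction energy of -18.6 kcal/mol in free energy (harmonic, 1 M) between the separate, relaxed molecules of the two sides at PBE0-D3(BJ)/def2-SVP//B3LYP-D3(BJ)/def2-SVP in the gas phase.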